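For the reaction `Cc1cccc(C)c1NC(=O)[C@H](C)[N@@H+:11](CCCNC(=O)[C@H]1CC(C)(C)NC1(C)C)[C@:5](Oc1ccccc1)(OC(C)(C)C)[O-:8].c1cc[nH:7][c:10](c1)=[O:2]>>CC1(C)[C@H](CC(C)(C)N1)C(NCCC[N:11]([C@@:5](OC(C)(C)C)(Oc1ccccc1)[OH:8])[C@H](C(=O)Nc1c(C)cccc1C)C)=O.[c:10]1([OH:2])cccc[n:7]1`, what is the barrier, and how long are O8-H7 and N11-H11 in the transition state?

The forecaster saw these structures and the bonds that change, and it saw no number of the calculation. As drawn, the step is a proton relay through 2-pyridone which converts a zwitterionic tetrahedral adduct into the neutral one. On the left of the arrow, C5 carries O8, a phenoxy group and a tert-butoxy group, and it is bonded to N11. O8 bears a formal negative charge. N11 bears a formal positive charge and holds H11. The partner is a six-membered ring in which N7 holds H7 and C10 carries O2 as a carbonyl oxygen. On the right of the arrow, the former H7 is bonded to O8, the former H11 is bonded to O2, and both formal charges are gone. Two bonds form, O8-H7 and H11-O2, and two break, N11-H11 and N7-H7.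

The forecaster reasoned that an adduct with an ammonium centre beside an alkoxide should lie very high in energy in the gas phase. It reasoned that neutralising this adduct would release a great deal of energy, even after paying for what it mistook for the less favoured pyridone tautomer (in the gas phase the hydroxy form is slightly the more stable). The step should therefore be strongly downhill. The forecaster judged that the barrier should mainly reflect the compression of the cyclic array and the shifting of protons along short, strong contacts. Zero-point loss of the stretching modes should lower it further on the free energy scale.

For the geometry, the alkoxide oxygen O8 was thought to be the strongest base present. It should lie in tight contact with H7 in the reactants. The forecaster expected strong asynchrony, with the transfer of H7 to O8 the more advanced of the two transfers. The pyridone should thus take on pyridonate character, and that basicity at O2 should pull H11 from N11. The forecaster reasoned that the ammonium would be a fairly good acid toward the developing pyridonate oxygen, and that N11-H11 would be only moderately stretched at the saddle point.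

The origin of both energies and geometries is the neural network potential OrbMol v2. Values are gas-phase free energy (298 K, 1 atm, low modes treated after Grimme), counted from the minimum at the start of the path; at the reactant end the molecules lie together as a single complex.

The energy balance of the step is a reaction energy of 0.9 kcal/mol between the path's two minima, with the products together as one complex. At this level and between these minima, the forecast of a strongly downhill step did not hold. The climb comes out as a 4.8 kcal/mol barrier. The blind forecast of 3.0 kcal/mol for the barrier ended up 1.8 kcal/mol too low. A single conformer and arrangement of the partners was followed, and a lower one is not ruled out.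

Now the bonds. The Wiberg bond orders are those of GFN2-xTB. The forming bonds show an O8-H7 bond order of 0.45 at the transition state and an H11-O2 bond order of 0.39. The breaking bonds show an N11-H11 bond order of 0.48 and an N7-H7 bond order of 0.41. Two carbon-oxygen bonds belong here too, with a C5-O8 bond order of 1.14 and an O2-C10 bond order of 1.29.

Lengths give the second view of the same structures. Reference values for the breaking bonds are an N11-H11 distance of 1.04 Å at the reactant end and an N7-H7 distance of 1.04 Å at the path's reactant end. Reference values for the forming bonds are an H11-O2 distance of 0.99 Å in the path's last minimum and an O8-H7 distance of 0.99 Å at the path's end.

The forming bonds stand at an H11-O2 distance of 1.26 Å in the transition state and an O8-H7 distance of 1.18 Å at the saddle. The forecast of 1.10 Å for O8-H7 lay 0.08 Å too short. The breaking bonds stand at an N7-H7 distance of 1.29 Å at the transition state and an N11-H11 distance of 1.24 Å at the saddle point. The forecast of 1.20 Å for N11-H11 ended up 0.04 Å too short. By both bond orders and lengths, the two transfers are less asynchronous than forecast, though that of H7 is slightly ahead. The potential was trained to match ωB97M-V in def2-TZVPD. To agree with DFT on steps of this kind, the energy of the saddle point was lowered by three tenths of a kcal/mol.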